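Exam question: how far along its path does the saddle point of this step lie, how does that position go with the reaction energy, and does this step stand with its class?

At the reactant end of the path, before any bond has started to change, the reaction as drawn is `O=[C:2]=[CH:9]/[CH:8]=[CH:7]\[CH:4]=[CH:1]\C1OCCO1>>O=[C:2]1[CH:9]=[CH:8][CH:7]=[CH:4][C@H:1]1C1OCCO1`. As drawn, from left to right, this step is a six-electron ring closure of a dienylketene to a cyclohexa-2,4-dienone.

The reactant is an open chain of six carbon atoms, read from the ketene end as C2, C9, C8, C7, C4 and C1. C2 carries the ketene oxygen through one double bond and is joined to C9 by a second double bond, and it bears no hydrogen. C9 bears one hydrogen and is joined to C8 by a single bond. C8 and C7 share a double bond, drawn with C9 and C4 on the same side of it. C7 and C4 share a single bond, and C4 and C1 share a double bond, drawn with C7 and the ring substituent on opposite sides. C8, C7 and C4 each bear one hydrogen and no other group.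

C1, the far end of the chain, bears one hydrogen and a dioxolane ring. That five-membered ring is attached through its carbon between the two ring oxygens, so each of these oxygens stands next to the carbon bonded to C1.

Going from reactant to product, C2-C1 forms and closes the new ring through C2, C9, C8, C7, C4 and C1. No bond breaks. The other five bonds of the chain change their order. C2-C9 drops to a single bond, and C2 is then a ketone carbonyl carbon. C9-C8 rises to a double bond. C8-C7 drops to a single bond. C7-C4 rises to a double bond. C4-C1 drops to a single bond.

In the product, C1 is bonded to C2, C4, one hydrogen and the dioxolane ring, and it is drawn as a stereocentre with a defined configuration. The bonds of the dioxolane ring are drawn alike on both sides of the reaction. The product holds two rings, a six-membered ring of carbon atoms and the dioxolane, joined by a single bond.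

How far a bond has come means the share that it has made of its change in Wiberg bond order between the path's two ends; energies are electronic, at B3LYP-D3(BJ)/def2-SVP, in the gas phase, counted from the minimum at the reactant end of the path. The step has a barrier of 5.9 kcal/mol and a reaction energy of -29.7 kcal/mol. At the saddle point C2-C1 measures 2.23 Å (bond order 0.27). The forming bond has come 26% of its way at the saddle point; the 94 steps of its class computed alike show a median of 28%, eight of ten between 25% and 29%: this step lies at the lower edge of that span. Cut in two at their median reaction energy, -28.2 kcal/mol, these steps part so: the more downhill half has its saddle points at a median of 27%, the other half at 28%: in this class the two halves do not part clearly; this step is of the more downhill half. Beside two other classes computed alike, from the most downhill on, each with its median reaction energy and the median of how far the bonds have come at its saddle points: a 1,3-dipolar cycloaddition of an azide to an alkyne, 145 steps: -66.6 kcal/mol, 22%; this step's class, 94 steps: -28.2 kcal/mol, 28%; a 1,5-shift of an acyl group between the two oxygens of an enol ester of a 1,3-dicarbonyl compound, 73 steps: +0.3 kcal/mol, 50%.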